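B: How high is the barrier in this step? `n1nc(COc2ccccc2[CH:2]=[O:8])cn1Cc1cc(C#N)ccc1.c1(C)cc(c(c(c1)C)N1N=C2N([C:4]1)CCC2)C.CO>>n12CCCc1n[n+](-c1c(C)cc(cc1C)C)[c:4]2[C@H:2]([O-:8])c1ccccc1OCc1nnn(Cc2cccc(C#N)c2)c1.CO`

A: What happens here is an addition of an N-heterocyclic carbene to an aldehyde, with methanol beside the oxygen.

B: Read the structures for me. What sits on the two reacting carbons?

A: C2 is the aldehyde carbon of the substrate. It carries one hydrogen, O8 and a benzene ring, and that ring has an ether oxygen on the neighbouring ring carbon. The ether oxygen links, through a methylene group, to a triazole ring that bears a cyanobenzyl group. C4 is the carbon of the mesityltriazolylidene that has only two bonds, both to nitrogen. One of those nitrogens carries the mesityl group.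

B: And what stands on the other side of the arrow?

A: C2-C4 forms, and C2-O8 falls to a single bond. As drawn, the product has a positive charge on the nitrogen bearing the mesityl group and a negative charge on O8. Methanol is drawn unchanged on both sides.

B: How long is C2-C4 at the saddle, and what is the state of C2-O8 there?

A: The calculation places C2-C4 at 2.09 Å in the transition state, beside C2-C4 measuring 1.53 Å at the end of the path.

B: And the bond orders?

A: Wiberg bond orders were computed with GFN2-xTB. The computed structure shows C2-C4 with a bond order of 0.36 in the transition state and C2-O8 with a bond order of 1.57.

B: Back to my question, then.

A: Energies are gas-phase electronic energy, counted from the starting minimum; in that minimum the molecules form a single complex. The neural network potential OrbMol v2 yielded the structures and energies. The potential approximates ωB97M-V/def2-TZVPD. A small network taught on related steps at the potential's target DFT level corrected each electronic energy. The calculation returns a barrier that comes to 3.2 kcal/mol. Only one starting arrangement and conformer of the partners was followed.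

B: Where does the step finish?

A: Computed, it comes out with an energy of reaction of -7.1 kcal/mol between the two end minima, where the products lie together as one complex. Not drawn is a hydrogen bond at all three points, from a hydroxyl hydrogen of the methanol to O8.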